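`C/[CH:9]=[CH:8]\N.O[CH2:5][CH3:3]`

Which of the bonds H5-C9, H3-C8, C5-H5 and C3-H3 have to be made and which broken in `C/[CH:9]=[CH:8]\N.O[CH2:5][CH3:3]>>O[CH:5]=[CH2:3].C[CH2:9][CH2:8]N`? Two carbon-hydrogen bonds form, two carbon-hydrogen bonds break, a carbon-carbon single bond becomes a double bond and a carbon-carbon double bond becomes a single bond: this step and the other members of its class, steps that start from two molecules, taken from a public data set and computed anew, share this pattern of bonds. In the steps of one class the same bonds change and the same ones share an atom; the members have at most 10 non-hydrogen atoms.

Start with the enamine `C/[CH:9]=[CH:8]\N`, the partner that holds the double bond C8-C9. C8 bears the amino group and one hydrogen; C9 bears a methyl group and one hydrogen, and the drawing places the amino and methyl groups cis across C8-C9. The other molecule is ethanol `[CH3:3][CH2:5]O`. Its C5 bears the hydroxyl group and two hydrogens, H5 among them, and its C3 is a methyl carbon with three hydrogens, H3 among them. Each of these two hydrogens changes partner: C5-H5 breaks and H5-C9 forms at one end, while C3-H3 breaks and H3-C8 forms at the other. C5-C3 rises to a double bond and C8-C9 drops to a single bond. At the saddle point the reacting atoms C5, H5, C9, C8, H3 and C3 form a ring of six atoms. The products are ethenol `[CH2:3]=[CH:5]O`, whose new double bond carries the hydroxyl group at C5, and propylamine `C[CH2:9][CH2:8]N`, with H5 new on C9 and H3 new on the amino-bearing C8.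

B3LYP-D3(BJ)/def2-SVP, gas phase, for energies, geometries and harmonic frequencies alike; in this class two molecules meet at the saddle point, and both barriers count from the separated molecules. The zero-point energy is the vibrational energy left at absolute zero; the saddle point's share less the starting point's is added to the electronic barrier. In electronic energy the barrier is 45.7 kcal/mol, with zero-point energy 43.8 kcal/mol: this step's correction comes to -1.9 kcal/mol. Over 74 counted steps of the class: a median correction of -3.3 kcal/mol, -4.0 kcal/mol to -2.7 kcal/mol for four in five; this step's correction lies over that range. With only the electronic barrier of a further step in hand: take off 3.3 kcal/mol, keep 0.7 kcal/mol as margin; at least four of five counted steps lay inside. Here: 45.7 kcal/mol less 3.3 kcal/mol leaves 42.4 kcal/mol, against 43.8 kcal/mol computed: 1.4 kcal/mol apart, outside the margin. B3LYP-D3(BJ)/def2-SVP puts this step's electronic barrier too low: on the same geometries ωB97M-V/def2-TZVP gives 56.6 kcal/mol.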